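Which of the four paths that join `COc1ccoc1` to `CN=O` has the smallest barrier, and how do the four transition states differ?

The answer starts from the atoms. In the labelled diene `CO[c:1]1[cH:4][cH:6]o[cH:3]1` the ring is five-membered. C3 and C6 are the two carbons bonded to the ring oxygen, C1 carries the methoxy group, and C1 stands between C3 and C4. The dienophile `C[N:8]=[O:5]` has a double bond between N8, which carries the methyl group, and O5.

Two bonds form on each path, one at C3 and one at C6, and the two ends of the dienophile can meet these carbons in two ways. On the two para paths the reaction is `CO[c:1]1[cH:4][cH:6]o[cH:3]1.C[N:8]=[O:5]>>CO[C:1]1=[CH:4][C@H:6]2O[C@@H:3]1[O:5][N:8]2C`: C6-N8 forms and C3-O5 forms. On the two meta paths it is `CO[c:1]1[cH:4][cH:6]o[cH:3]1.C[N:8]=[O:5]>>CO[C:1]1=[CH:4][C@H:6]2O[C@@H:3]1[N:8](C)[O:5]2`: C3-N8 forms and C6-O5 forms. On every path C1-C4 rises to a double bond, while C1-C3, C4-C6 and N8-O5 each drop to a single bond. At each transition state the reacting atoms form a ring of six atoms. Each pairing comes in an endo and an exo form, which gives four paths: exo para, endo meta, endo para and exo meta. The para paths end at `COC1=C[C@H]2O[C@@H]1ON2C`, the endo meta path at `COC1=C[C@H]2O[C@@H]1N(C)O2` and the exo meta path at `COC1=C[C@@H]2O[C@H]1N(C)O2`. The meta products are drawn as mirror images, but the hand drawn is arbitrary, since each meta path gives both enantiomers.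

Three questions are open. How far has each new bond come at each transition state? How high is each barrier? How even is the making of the two bonds?

Bond orders are Wiberg bond orders in the IAO basis, at B3LYP-D3(BJ)/def2-SVP. Follow the exo para path to its transition state. There, C6-N8 has made 62% of its change in bond order at the transition state of the exo para path, and C3-O5 has made 36% of its change in bond order. For the transition state as a whole, the two forming bonds have made 49% of their change in bond order on average.

The endo meta path pairs the atoms the other way, with N8 going to C3. Here C3-N8 has made 71% of its change in bond order at the transition state of the endo meta path, and C6-O5 has made 33% of its change in bond order. Seen as a whole, the two forming bonds have made 52% of their change in bond order on average.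

The endo para path returns to the bonds of the exo para path. In the calculation, C6-N8 has made 74% of its change in bond order at the transition state of the endo para path, and C3-O5 has made 42% of its change in bond order. Again as a whole, the two forming bonds have made 58% of their change in bond order on average.

The exo meta path has the bonds of the endo meta path. Its optimised structure has this balance: C3-N8 has made 65% of its change in bond order at the transition state of the exo meta path, and C6-O5 has made 30% of its change in bond order. And as a whole, the two forming bonds have made 47% of their change in bond order on average.

With the four structures in view, the energies come next. The level is ωB97M-V/def2-TZVP//B3LYP-D3(BJ)/def2-SVP in the gas phase, the energies are given in electronic energy and a barrier is counted from the separated molecules, unless something else is named. How high are the four barriers? In rising order of the barrier in electronic energy above the separated molecules at ωB97M-V/def2-TZVP//B3LYP-D3(BJ)/def2-SVP in the gas phase: the endo meta path, 15.7 kcal/mol; the exo meta path, 18.6 kcal/mol, and the exo para path, 18.7 kcal/mol, and the endo para path, 18.9 kcal/mol, about the same.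

Within the meta pair, the barrier in electronic energy above the separated molecules at ωB97M-V/def2-TZVP//B3LYP-D3(BJ)/def2-SVP in the gas phase of the exo meta path lies 2.9 kcal/mol above that of the endo meta path. For this pair, the endo meta path is favoured over the exo meta path, of the paths computed. The para paths stand against the same endo meta barrier. On the exo side, the barrier in electronic energy above the separated molecules at ωB97M-V/def2-TZVP//B3LYP-D3(BJ)/def2-SVP in the gas phase of the exo para path lies 3.0 kcal/mol above that of the endo meta path. On the endo side, the barrier in electronic energy above the separated molecules at ωB97M-V/def2-TZVP//B3LYP-D3(BJ)/def2-SVP in the gas phase of the endo para path lies 3.2 kcal/mol above that of the endo meta path. The whole series spans a range of 3.2 kcal/mol between the lowest and the highest value of the barrier in electronic energy above the separated molecules at ωB97M-V/def2-TZVP//B3LYP-D3(BJ)/def2-SVP in the gas phase in the series.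

A second set of barriers belongs to the same geometries. The exo para path has a 12.0 kcal/mol barrier in electronic energy above the separated molecules at B3LYP-D3(BJ)/def2-SVP in the gas phase on the exo para path. The endo meta path comes to a 9.8 kcal/mol barrier in electronic energy above the separated molecules at B3LYP-D3(BJ)/def2-SVP in the gas phase on the endo meta path. The endo para path shows a 14.0 kcal/mol barrier in electronic energy above the separated molecules at B3LYP-D3(BJ)/def2-SVP in the gas phase on the endo para path. The exo meta path has a 12.1 kcal/mol barrier in electronic energy above the separated molecules at B3LYP-D3(BJ)/def2-SVP in the gas phase on the exo meta path.

And the two sides of each reaction? In rising order of the reaction energy in electronic energy between the separate, relaxed molecules of the two sides at ωB97M-V/def2-TZVP//B3LYP-D3(BJ)/def2-SVP in the gas phase: the endo meta path, -12.7 kcal/mol, and the endo para path, -12.7 kcal/mol, and the exo para path, -12.7 kcal/mol, and the exo meta path, -12.6 kcal/mol, about the same. The small gap between the meta products can only come from the conformers computed.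

What remains is the comparison of the transition states, one question at a time. Where along its path does each one lie? The transition state is central in all four paths. Which new bond has come further? For the para pairing, at the transition state of the exo para path, C3-O5 is less advanced than C6-N8, and at the transition state of the endo para path, C3-O5 is less advanced than C6-N8. For the meta pairing, at the transition state of the endo meta path, C6-O5 is less advanced than C3-N8, and at the transition state of the exo meta path, C3-N8 is further along than C6-O5. How even is the making of the two bonds on each path? In rising order of the synchronicity at the transition state: the exo meta path, 0.63, and the endo meta path, 0.64, about the same; the endo para path, 0.72, and the exo para path, 0.73, about the same.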